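On seeing `C/[CH:7]=[C:8](\[NH2:9])C(C)C` beside `[NH:6]=[C:5]=O`, the forecaster thought of a group transfer in a closed loop of six atoms. It reasoned that the carbon atom C7 would reach toward C5 while H9 was handed from N9 to N6. To the forecaster, no charged intermediate should be needed, since the making of the carbon-carbon bond and the delivery of the proton were expected to belong to one event. The forecaster argued that the amino group on C8 should push electron density onto C7. It reasoned that the oxygen atom should withdraw density from C5, and that N6 should then be basic enough to take up the proton. From this polarity the forecaster expected a barrier below that of a hydrocarbon reaction of the same type. It thought that the barrier should nevertheless be appreciable, because the enamine would have to reorganise and would give up some conjugation. For the geometry, the forecaster pictured the carbon-carbon contact as the one that should drive the event while remaining long. The proton was expected to sit between the two nitrogen atoms, closer to N9 than to N6. The forecaster judged that both new bonds should be roughly equally developed and that the old bond to hydrogen should be stretched only moderately. The forecaster concluded that the transition state would be central.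

The drawn structures fix the bookkeeping. In the labelled reaction `CC(C)/[C:8](=[CH:7]/C)[NH2:9].O=[C:5]=[NH:6]>>[H]/[N:9]=[C:8](/C(C)C)[CH:7](C)[C:5](=O)[NH2:6]`, C7-C5 forms, N6-H9 forms and N9-H9 breaks. In the reactants C7-C8 and C5-N6 are drawn as double bonds and in the product each drops to a single bond. C8-N9 is drawn single in the reactant and rises to a double bond in the product `[H]/[N:9]=[C:8](/C(C)C)[CH:7](C)[C:5]([NH2:6])=O`. The six reacting atoms C7, C5, N6, H9, N9 and C8 make up the ring at the saddle point.

The calculated geometry of that ring shows 1.85 Å for C7-C5 and 1.49 Å for N6-H9 and 1.18 Å for N9-H9 at the transition state. On the position of the proton between its two nitrogen atoms: N9-H9 at the transition state, 1.18 Å, is shorter than N6-H9, 1.49 Å. For what follows, by bond order is meant the Wiberg bond order in the IAO basis, by charge the IAO charge, at B3LYP-D3(BJ)/def2-SVP on the data set's geometries. The two forming contacts can be set side by side: the bond order of N6-H9 at the transition state, 0.32, is smaller than that of C7-C5, 0.56. The bond to hydrogen that breaks has a bond order of 0.55 for N9-H9 at the transition state. The skeleton of the enamine shows a bond order of 1.28 for C7-C8 and a bond order of 1.34 for C8-N9, and the isocyanate shows a bond order of 1.56 for C5-N6. On the share of its change that each bond has made: C7-C5 has made 61% of its change in bond order, and N6-H9 has made 36% of its change in bond order. The two new bonds are thus less equally developed than the forecaster expected, with C7-C5 ahead. For the third bond, N9-H9 has made 40% of its change in bond order. Over the set, the three forming and breaking bonds have made 46% of their change in bond order on average. The polarity of the carbon-carbon contact appears in the calculation as a charge of -0.17 e on C7 and a charge of 0.42 e on C5. The proton carries a charge of 0.27 e on H9, between a charge of -0.52 e on N9 and a charge of -0.56 e on N6.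

With the geometry described, the question of height remains. As a convention, energies are given in electronic energy at B3LYP-D3/TZVP in the gas phase, unless something else is named, and a barrier is counted from the separate reactants, each as the data set optimised it on its own. The saddle point and the energies, at B3LYP-D3/TZVP, come from the RGD1 data set, which assigned the saddle point to this reaction with a trained classifier and reports no path followed from it at a DFT level; ours, on the data set's geometries, are the bond orders and charges, at B3LYP-D3(BJ)/def2-SVP. The calculation gives a barrier of 30.9 kcal/mol in electronic energy at B3LYP-D3/TZVP in the gas phase (above the separate reactants, each as the data set optimised it on its own). For the balance between the two sides it gives a -19.3 kcal/mol reaction energy in electronic energy at B3LYP-D3/TZVP in the gas phase (between the molecules of the two sides, each as the data set optimised it on its own). The way back has a reverse barrier of 50.2 kcal/mol in electronic energy at B3LYP-D3/TZVP in the gas phase (above the product as the data set optimised it on its own).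

The items of the forecast can now be taken one at a time. On the carbon-carbon contact: the blind forecast of 2.05 Å for C7-C5 at the transition state is 0.20 Å longer than the calculated value. On the contact between the proton and its new nitrogen atom: the forecast of 1.40 Å for N6-H9 is 0.09 Å shorter than the calculated value and counts as a hit. On the position of the saddle point: the blind forecast that the transition state would be central holds: the saddle point is central. On the height: the blind forecast of 18.0 kcal/mol for the barrier in electronic energy at B3LYP-D3/TZVP in the gas phase (above the separate reactants, each as the data set optimised it on its own) lies 12.9 kcal/mol under the calculated value.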